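What can be read off the drawing before any energy is known? In `Clc1cccc([C@H:5]([CH:6]=[CH2:9])[O:1][C:8]#[N:4])c1` the carbon C5 carries three things: a benzene ring with chlorine in the meta position, the vinyl group C6-C9, and the oxygen O1 of a cyanate group whose far end is the nitrogen N4. C9 is an unsubstituted methylene end. The product `Clc1cccc(/[CH:5]=[CH:6]\[CH2:9][N:4]=[C:8]=[O:1])c1` has N4 on C9 and an isocyanate group in place of the cyanate. N4-C9 forms and O1-C5 breaks. C5-C6 and O1-C8 rise to double bonds, C6-C9 drops to a single bond, and N4-C8 drops from a triple to a double bond. The reacting atoms close a ring of six at the transition state.

What would one think of the height of the saddle point from this alone? The forecaster reasoned that the nitrogen end of the cyanate should reach the allyl end readily and that the oxygen-carbon bond should already be weak. It thought that the benzylic position of C5 should weaken that bond further, and it expected the meta chlorine to change little. It also expected bond formation at the unsubstituted end to be easy. For the reaction energy, the forecaster argued that an isocyanate should be the more stable isomer because of its carbon-oxygen double bond. It expected a further gain from conjugation of the new alkene with the ring, and it thought that the cis geometry would take part of this back.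

Which barrier is meant has to be fixed before a value is quoted: unless something else is named, an energy here is an electronic energy at ωB97M-V/def2-TZVP on geometries from B3LYP-D3(BJ)/def2-SVP in the gas phase, and a barrier is counted from the reactant at its lowest located minimum. With that settled, the saddle point stands at a barrier in electronic energy above the reactant at its lowest located minimum at ωB97M-V/def2-TZVP//B3LYP-D3(BJ)/def2-SVP in the gas phase that comes to 18.4 kcal/mol. On the height, the blind forecast of 20.0 kcal/mol for the barrier in electronic energy above the reactant at its lowest located minimum at ωB97M-V/def2-TZVP//B3LYP-D3(BJ)/def2-SVP in the gas phase was 1.6 kcal/mol too high, which counts as a hit. The blind forecast of -29.0 kcal/mol for the reaction energy in electronic energy between the separate, relaxed molecules of the two sides at ωB97M-V/def2-TZVP//B3LYP-D3(BJ)/def2-SVP in the gas phase was 1.9 kcal/mol too low, which counts as a hit.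

From where else can one count? The path itself ends in a minimum of its own, and from there the calculation has a barrier in electronic energy above the minimum at the reactant end of the path at ωB97M-V/def2-TZVP//B3LYP-D3(BJ)/def2-SVP in the gas phase that comes to 16.6 kcal/mol.

What does the choice of level do on fixed geometries? Side by side, on the geometries optimised at B3LYP-D3(BJ)/def2-SVP, the saddle point's and those of the minima on both sides, the barrier in electronic energy above the reactant at its lowest located minimum in the gas phase comes to 12.3 kcal/mol at B3LYP-D3(BJ)/def2-SVP, 13.4 kcal/mol at B3LYP/6-31G(d), 15.9 kcal/mol at PBE0-D3(BJ)/def2-SVP, 19.6 kcal/mol at ωB97X-D/def2-SVP and 18.4 kcal/mol at ωB97M-V/def2-TZVP. Against the geometry's own level, set against B3LYP-D3(BJ)/def2-SVP, ωB97X-D/def2-SVP//B3LYP-D3(BJ)/def2-SVP raises the barrier, counted from the reactant at its lowest located minimum, by 7.3 kcal/mol, both in electronic energy in the gas phase.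

And a medium? For acetonitrile, going from the gas phase to the SMD (solvation model based on density) continuum model of acetonitrile at B3LYP-D3(BJ)/def2-SVP, in electronic energy, lowers the barrier, counted from the reactant at its lowest located minimum, by 2.5 kcal/mol. For toluene, going from the gas phase to the SMD (solvation model based on density) continuum model of toluene at B3LYP-D3(BJ)/def2-SVP, in electronic energy, lowers the barrier, counted from the reactant at its lowest located minimum, by 1.5 kcal/mol.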